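`CC1(C)Cc2nc(NC3CCCC3)c(C#N)cc2[C:7](=[O:6])C1.[IrH+:5]<-1<-2<-3<-4<-5(<-[cH]6[cH]5[cH]2[cH-]3[cH]46)[N:3](S(C)(=O)=O)CC[NH2:4]1`

The organic partner is a ketone, and its carbonyl sits on the carbocycle fused to a pyridine ring: C7 is bonded to O6, to a carbon of that pyridine and to a methylene group, and the next carbon along the carbocycle holds a pair of methyl groups. The pyridine also bears a cyano group and, beside it, a cyclopentylamino group, and the ketone meets an iridium complex in this step: `CC1(C)Cc2nc(NC3CCCC3)c(C#N)cc2[C:7](=[O:6])C1.[IrH+:5]<-1<-2<-3<-4<-5(<-[cH]6[cH]5[cH]2[cH-]3[cH]46)[N:3](S(C)(=O)=O)CC[NH2:4]1>>CC1(C)Cc2nc(NC3CCCC3)c(C#N)cc2[C@H:7]([OH:6])C1.[Ir+:5]1<-2<-3<-4<-5([N:3](S(=O)(=O)C)CC[NH:4]1)<-[cH]1[cH-]2[cH]5[cH]4[cH]13`. Both energies and geometries were produced by a neural network potential, OrbMol v2. An arrow shows a ligand atom that lends electrons to the metal, and arrows from neighbouring carbons stand for one side-on hold. In the starting complex Ir5 bears cyclopentadienyl and a mesylated ethylenediamine. The charges drawn on the metal and on its ring cancel, and the complex is neutral. What happens here is the reduction of a carbonyl group by an iridium hydride and the amine bound beside it. H5 sits on Ir5, H4 sits on N4, and N4 and N3 both hold to Ir5. As drawn, C7-H5 and O6-H4 form, and Ir5-H5 and N4-H4 break. The end drawing gives C7 a defined configuration and turns O6 into part of a hydroxyl group.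

The drawing leaves several matters open. Do the partners stay together once the hydrogens have moved? The two molecules form one complex at the start and at the end. On which side of the carbonyl does the metal partner stand? The aromatic ring on C7 faces the ring ligand of Ir5, and the opposite arrangement was not computed. Do the hydride and the proton travel in step, or does one go ahead? At the saddle point the hydride lies nearer to carbon than to the metal but still bridges both, and the proton is on the move.

The departing hydrogens are read first. Ir5-H5 goes from 1.58 Å in the first minimum to 1.83 Å in the transition structure. N4-H4 passes from 1.02 Å in the first minimum to 1.24 Å in the transition state. The new bonds to these hydrogens come next. C7-H5 is 1.24 Å at the saddle point and 1.10 Å in the second minimum. In the second minimum O6-H4 is 0.98 Å. The saddle-point length of O6-H4 is left out, as the method fixes it less well. Does the hydride travel along a straight path between metal and carbon? The angle Ir5-H5-C7 is 154° in the transition state. What becomes of the carbonyl bond? O6-C7 measures 1.33 Å at the transition state, against 1.22 Å in the first minimum and 1.41 Å in the second minimum. How do the nitrogens on the metal respond? Ir5-N4 goes from 2.14 Å in the first minimum to 2.08 Å in the transition state and to 1.97 Å in the second minimum. Ir5-N3 is 2.13 Å in the first minimum, 2.07 Å at the transition state and 1.99 Å in the second minimum.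

The energies complete the walk. OrbMol v2 approximates ωB97M-V/def2-TZVPD; a small network taught at that level on like steps corrected the electronic energies. Zero-point energy is missing from the electronic energies, while a hydrogen moves in this step. Counting starts at the starting minimum, with gas-phase electronic energy. The step passes through a saddle point 25.9 kcal/mol above the start. Just one starting arrangement and conformer of the partners was followed. Counted from the start, the final form is 11.1 kcal/mol higher. Only this step of the cycle was computed.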